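The bonds to be made and broken stand in the reaction as drawn, `CC(C)[C:5]#[N+:2][O-:9].C[C:3](C=O)=[CH2:6]>>CC(C)[C:5]1=[N:2][O:9][CH2:6][C@@:3]1(C)C=O`. Two bonds form: C5-C3 and O9-C6. Neither of them exists in the reactants, where C5 belongs to `CC(C)[C:5]#[N+:2][O-:9]` and C3 and C6 belong to `[CH2:6]=[C:3](C)C=O`. No bond is lost outright; what gives way is multiple-bond order. C5-N2 is drawn as a triple bond in the reactant and drops to a double bond in the product, and C3-C6 drops to a single bond. N2-O9 is drawn single on both sides of the arrow.

Read along `CC(C)[C:5]#[N+:2][O-:9]`, the reacting chain runs C5, N2, O9: the carbon bearing the isopropyl group, the positively charged nitrogen and the negatively charged oxygen. Both ends of this chain take up a new partner. In `[CH2:6]=[C:3](C)C=O` the two alkene carbons differ: C3 carries a methyl group and the formyl group, and C6 is a bare methylene end. The drawn connectivity pairs C3 with C5 and the methylene end C6 with O9. The ring closes through C5, N2, O9, C6 and C3, and `CC(C)[C:5]1=[N:2][O:9][CH2:6][C@@:3]1(C)C=O` is a five-membered ring with its nitrogen and oxygen next to each other. In it C5 keeps the isopropyl group and has its double bond to N2, C6 is a ring methylene bonded to O9, and C3 is a quaternary centre bonded to C5, C6, the methyl group and the formyl carbon, drawn with one configuration. The formal charges on N2 and O9 are gone in the product, and the formyl group stands unchanged as drawn. At the saddle point of this step the reacting atoms form a ring of five atoms, and the carbonyl of the formyl group there is s-trans to the reacting C3-C6 double bond. How high does the calculation put this saddle point?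

Energies are electronic, at B3LYP-D3(BJ)/def2-SVP; the barrier is counted from the complex of the two partners; each number in a solvent rests on single points at the gas-phase geometries and is set against the gas phase; 0.5 kcal/mol or less counts as about the same. The calculation gives a barrier of 14.6 kcal/mol in the gas phase for this step. In acetonitrile the conductor-like model raises the barrier by 0.4 kcal/mol and SMD raises it by 0.2 kcal/mol: both count as about the same as in the gas phase. In toluene the conductor-like model raises the barrier by 0.2 kcal/mol and SMD raises it by 0.4 kcal/mol: both count as about the same as in the gas phase. Between the two solvents in the conductor-like model the barrier differs by 0.2 kcal/mol, which counts as about the same. Charges are IAO charges. The labelled atoms are C5, N2 and O9 of `CC(C)[C:5]#[N+:2][O-:9]` and C3 and C6 of `[CH2:6]=[C:3](C)C=O`; at them C5-C3 and O9-C6 form, C5-N2 drops to a double bond and C3-C6 drops to a single bond. Signs aside, the labelled atoms bear 0.16 e less charge at the transition state than at the reactant end of the path. Of every 100 steps computed alike whose labelled atoms bear over 0.10 e less charge, signs aside, at the transition state, acetonitrile in the conductor-like model lowers the barrier in 31, leaves it about the same in 36 and raises it in 33: this step is one of the 36 with about the same barrier; in SMD acetonitrile leaves this step's barrier about the same.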